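`CN(C)C(=O)[C@H:5]1[CH2:3][C:2](=O)[O:6]1`

The dimethylamide group sits on C5 of the reactant `CN(C)C(=O)[C@H:5]1[CH2:3][C:2](=O)[O:6]1`, and C5 also carries one hydrogen. C5 is bonded to the ring methylene C3 and to the ring oxygen O6. C2 is the ring carbonyl carbon, joined to C3 and O6, so the four atoms form a four-membered ring. The reaction `CN(C)C(=O)[C@H:5]1[CH2:3][C:2](=O)[O:6]1>>CN(C)C(=O)[CH:5]=[CH2:3].O=[C:2]=[O:6]` takes this ring apart. Two bonds break, C3-C2 and C5-O6. C3-C5 rises to a double bond and gives `[CH2:3]=[CH:5]C(=O)N(C)C`, in which the dimethylamide group stays on C5. O6-C2 rises to a double bond in the departing `O=C=O`.

From these structures the forecaster reasoned that the two ring bonds would not break in step. It thought C5-O6 the weaker and more polarizable bond, and it expected that bond to lengthen first. C3-C2 would then break later on the descent. The departing oxygen should keep its developing negative charge on a delocalized carboxylate-like fragment. The forecaster reasoned that the adjacent carbonyl would give positive charge at C5 only modest help. The forecaster judged the transition state central; it pictured C5-O6 past the midpoint of its stretch and C3-C2 still largely intact. One saddle should connect reactant and products in a single continuous stage despite that uneven bond breaking. The forecaster thought a four-centre geometry electronically disfavoured, and it expected a barrier in the range for thermal loss of carbon dioxide from such a ring.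

Following the path takes two conventions. What follows is electronic energy at B3LYP-D3(BJ)/def2-SVP in the gas phase wherever nothing else is named, with each barrier counted from the minimum at the reactant end of the path. Likewise, the bond orders are of Wiberg's kind, in the IAO basis and the charges are IAO charges.

On the climb, the atoms to look at are the two ring bonds that must break, C3-C2 and C5-O6. At 24% of the stretch of the path in which the bonds change the electronic energy at B3LYP-D3(BJ)/def2-SVP in the gas phase is 24.2 kcal/mol above the minimum at the reactant end of the path, with C3-C2 at 1.56 Å (bond order 0.89), C5-O6 at 1.91 Å (0.66).

Where does the transition state lie? The transition state lies at 55% of the stretch of the path in which the bonds change. As to its position, the blind forecast that the transition state would be central holds: judged by how far the bond changes have come, the transition state is central.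

How high is the saddle point? The calculation finds a barrier in electronic energy above the minimum at the reactant end of the path at B3LYP-D3(BJ)/def2-SVP in the gas phase that comes to 38.4 kcal/mol. Beside it stands a barrier in electronic energy above the minimum at the reactant end of the path at ωB97M-V/def2-TZVP//B3LYP-D3(BJ)/def2-SVP in the gas phase that comes to 44.5 kcal/mol. For the height of the climb, the blind forecast of 40.0 kcal/mol for the barrier in electronic energy above the minimum at the reactant end of the path at B3LYP-D3(BJ)/def2-SVP in the gas phase came out 1.6 kcal/mol too high, which counts as a hit.

Do the two ring bonds change together or one after the other? C5-O6 reaches half of its change at 41% of the stretch of the path in which the bonds change, and C3-C2 reaches half of its change at 59% of that stretch. At the transition state, C3-C2 is less advanced than C5-O6. The sequence of the two: the blind forecast that C5-O6 would change before C3-C2 along the path has the numbers leaning in its favour: they put C5-O6 ahead, though not by enough on every measure for a firm call.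

Beyond the saddle point, the same pair of ring bonds remains the thing to watch on the way toward the two products. At 76% of the stretch of the path in which the bonds change the electronic energy at B3LYP-D3(BJ)/def2-SVP in the gas phase is 27.9 kcal/mol above the minimum at the reactant end of the path, with C3-C2 at 2.00 Å (bond order 0.23), C5-O6 at 2.26 Å (0.04). The blind forecast that the path would run in one stage holds: the path has a single stage.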